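`C/[N:5]=[C:6](\C)[O:2][C:4](=O)C(F)F`

Notes to self, reading the reacting atoms as drawn: N5 carries a methyl group and a double bond to C6; C6 carries a methyl group of its own and a single bond to O2; O2 links on to C4, a carbonyl carbon that bears a difluoromethyl group. The reaction: `C/[N:5]=[C:6](\C)[O:2][C:4](=O)C(F)F>>C[N:5]([C:6](C)=[O:2])[C:4](=O)C(F)F`. The step drawn here, read from left to right, is a Mumm rearrangement.

Reactant and product are neutral isomers, and neither has a ring as drawn. In the reactant, O2 is bound to two carbons: C4 of the carbonyl group, and C6 of the carbon-nitrogen double bond. Reading along the chain gives C4, O2, C6, N5, so the two ends of that chain are C4 and N5, and they share no bond yet.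

Four bonds change, all among these four atoms. N5-C4 forms and O2-C4 breaks, which makes one new bond and one lost. C6-O2 rises to a double bond, and C6-N5 drops to a single bond. The difluoroacetyl group has moved from oxygen to nitrogen.

What is new in the product is the imide: N5 now bears three carbons (its methyl group, C4 and C6), and two carbonyl groups share that nitrogen. C6 is now the carbonyl carbon of an acetyl group, with O2 as its carbonyl oxygen. C4 has swapped its oxygen neighbour O2 for N5 and keeps its own carbonyl oxygen and the difluoromethyl group. No hydrogen changes place, and no bond to either methyl group changes.

On geometries from B3LYP-D3(BJ)/def2-SVP throughout: electronic energies in the gas phase, with barriers from the reactant at its lowest located minimum. Between B3LYP-D3(BJ)/def2-SVP and ωB97M-V/def2-TZVP this step's barrier moves by +1.9 kcal/mol: from 11.9 kcal/mol to 13.8 kcal/mol. In its class, 96 steps computed alike, the same change comes to +1.9 kcal/mol in the median and to between +0.8 kcal/mol and +2.7 kcal/mol in eight of ten: this step lies inside that span. For a next step of this class computed alike: add the class's median to the barrier at B3LYP-D3(BJ)/def2-SVP and allow for 1.1 kcal/mol: in eight of ten or more of these steps the sum lay that near the barrier at ωB97M-V/def2-TZVP. For this step the sum is 13.8 kcal/mol and the barrier at ωB97M-V/def2-TZVP 13.8 kcal/mol: 0.0 kcal/mol apart, within the allowance; taken as it is, the barrier at B3LYP-D3(BJ)/def2-SVP misses that at ωB97M-V/def2-TZVP by 1.9 kcal/mol; this step is itself among the 96 steps counted.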